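What has to be made and what has to be broken in `C1CC[C:1](=[CH2:9])[C:7](=[CH2:2])C1.N#C[C:6]#[C:3]C#N>>N#C[C:6]1=[C:3](C#N)[CH2:9][C:1]2=[C:7](CCCC2)[CH2:2]1`? Two new bonds have to form, C2-C6 and C9-C3, one at each methylene end of the diene. The drawing shows no bond that breaks outright. The remaining changes are changes of order: C2-C7 and C1-C9 each drop to a single bond, C7-C1 rises to a double bond, and C6-C3 is triple on the left and double on the right. Each of C6 and C3 keeps its cyano group. A ring closes through C2, C6, C3, C9, C1 and C7.

As drawn, from left to right, this step is a Diels-Alder reaction with an alkyne as the dienophile.

That much can be read from the drawing. The height of the saddle point cannot, so what has to be known before any barrier is quoted? First, where the structures come from. The saddle point and the minima on both sides were optimised at B3LYP-D3(BJ)/def2-SVP, and at the saddle point the reacting atoms form a ring of six atoms. Every other level here is a single point on those structures. Two questions stay open. How high does this saddle point stand above the separated molecules, and how far does that number differ from one level to another?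

The setting, unless another is named: electronic energy, B3LYP-D3(BJ)/def2-SVP, the gas phase, with a barrier measured from the separated molecules. The calculation gives a barrier of 8.0 kcal/mol in electronic energy above the separated molecules at B3LYP-D3(BJ)/def2-SVP in the gas phase. What does a second functional make of these structures? Its single point comes to a barrier of 12.3 kcal/mol in electronic energy above the separated molecules at M06-2X/6-311+G(d,p)//B3LYP-D3(BJ)/def2-SVP in the gas phase. And if that functional stays while the basis set changes? The answer is then a barrier of 13.4 kcal/mol in electronic energy above the separated molecules at M06-2X/def2-TZVP//B3LYP-D3(BJ)/def2-SVP in the gas phase. A third functional remains to be asked, on the basis set of the optimisation, and it brings a barrier of 6.3 kcal/mol in electronic energy above the separated molecules at PBE0-D3(BJ)/def2-SVP//B3LYP-D3(BJ)/def2-SVP in the gas phase.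

The other end of the step deserves the same questions, level by level. For the optimisation's own level, the step comes to a reaction energy of -72.3 kcal/mol in electronic energy between the separate, relaxed molecules of the two sides at B3LYP-D3(BJ)/def2-SVP in the gas phase. The second functional yields a reaction energy of -73.1 kcal/mol in electronic energy between the separate, relaxed molecules of the two sides at M06-2X/6-311+G(d,p)//B3LYP-D3(BJ)/def2-SVP in the gas phase. With its other basis set the figure is a reaction energy of -72.1 kcal/mol in electronic energy between the separate, relaxed molecules of the two sides at M06-2X/def2-TZVP//B3LYP-D3(BJ)/def2-SVP in the gas phase. The third functional brings a reaction energy of -83.7 kcal/mol in electronic energy between the separate, relaxed molecules of the two sides at PBE0-D3(BJ)/def2-SVP//B3LYP-D3(BJ)/def2-SVP in the gas phase.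

One thing is still to be asked of the barriers: what separates each single point from the level of the optimisation? Take the second functional: in electronic energy in the gas phase, the change from B3LYP-D3(BJ)/def2-SVP to M06-2X/6-311+G(d,p)//B3LYP-D3(BJ)/def2-SVP raises the barrier, counted from the separated molecules, by 4.3 kcal/mol. For its other basis set, in electronic energy in the gas phase, the change from B3LYP-D3(BJ)/def2-SVP to M06-2X/def2-TZVP//B3LYP-D3(BJ)/def2-SVP raises the barrier, counted from the separated molecules, by 5.4 kcal/mol. For the third functional, in electronic energy in the gas phase, the change from B3LYP-D3(BJ)/def2-SVP to PBE0-D3(BJ)/def2-SVP//B3LYP-D3(BJ)/def2-SVP lowers the barrier, counted from the separated molecules, by 1.7 kcal/mol.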